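Bonds to account for in `CC[B:9](CC)[CH:7]1[CH:2]=[CH:8][CH:3]=[CH:5]1>>CC[B:9](CC)[CH:2]1[CH:7]=[CH:5][CH:3]=[CH:8]1`: B9-C2 has to form and B9-C7 has to break. As drawn, from left to right, this step is a [1,5]-sigmatropic shift of a boryl group around a cyclopentadiene ring. The molecules on the two sides of this step are the same, though atoms have changed places: the step is degenerate. In the reactant, boron B9 carries two ethyl groups and is attached to the ring at C7. The ring has five carbons, running C7, C2, C8, C3, C5 and closing back on C7. C7 is the one saturated ring carbon: it bears one hydrogen and B9, and has single bonds to its ring neighbours C2 and C5. The two ring double bonds are C2-C8 and C3-C5, and C8-C3 is the single bond linking them. C2, the carbon that receives boron, bears one hydrogen and is a ring neighbour of C7. In the product, C2 is the saturated ring carbon, bearing its hydrogen and B9, and C7 bears its hydrogen and a double bond to C5. C2-C8 and C3-C5 each drop to a single bond, while C7-C5 and C8-C3 each rise to a double bond. On geometries from B3LYP-D3(BJ)/def2-SVP throughout: electronic energies in the gas phase, with barriers from the reactant at its lowest located minimum. This step's barrier reads 4.0 kcal/mol at B3LYP-D3(BJ)/def2-SVP and 4.7 kcal/mol at B3LYP-D3(BJ)/def2-TZVP, a move by +0.7 kcal/mol. In its class 92 steps are computed alike, median move +0.8 kcal/mol; eight of ten moves range from +0.3 kcal/mol to +1.5 kcal/mol: this step lies inside that span. The barrier at B3LYP-D3(BJ)/def2-TZVP of a next step computed alike is estimated by its barrier at B3LYP-D3(BJ)/def2-SVP with the class's median added, give or take 0.7 kcal/mol: no fewer than eight of ten counted steps lay within the allowance. Left as they are, this step's two barriers are 0.7 kcal/mol apart; the sum with the median is 4.8 kcal/mol, 0.1 kcal/mol the distance left: within the allowance. The 92 steps counted do not include this step.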